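How high is the barrier that a carbamate must cross here? Take the drawings first, before any figure. Here is `S(=O)(=O)([C@]1(C[CH2:2][N:4]([C:5](=[O:3])OC)[CH2:1]1)c1ccc(cc1)C(C(F)(F)F)(O)C(F)(F)F)c1ccc(cc1)F`, compound P, and here is `N(O)C(=O)[C@]1(CS(=O)(c2ccc(OCC#CC)cc2)=O)CC[CH2:12][N:8]([CH2:9]1)[C:6](=[O:10])[O:11][CH3:7]`, compound Q. In each the step is a turn about the bond from carbon to nitrogen in a carbamate. What is alike at the moving part? In both, a methoxycarbonyl group sits on a ring nitrogen: C5 carries O3 and is bonded to N4, and C6 carries O10 and is bonded to N8. Each nitrogen has a ring methylene on either flank, C1 and C2 on N4, C12 and C9 on N8. What differs there? Compound P holds N4 in a pyrrolidine ring, with C1 bonded to a fully substituted ring carbon that bears an aryl group and an arylsulfonyl group, while C2 is bonded to a plain ring methylene. Compound Q holds N8 in a piperidine ring, with C9 bonded to a fully substituted ring carbon that bears a hydroxamic acid group and an arylsulfonylmethyl arm, while C12 is bonded to a plain ring methylene. The origin of the energies and coordinates is a neural network potential named OrbMol v2. Begin with the pyrrolidine, and watch each ring flank against the carbonyl oxygen as you read. C1 and C2 of compound P trade places: C1 is on the side of O3 at the start, C2 at the end. C5-N4 of compound P goes from 1.36 Å at the start to 1.42 Å at the saddle and to 1.36 Å at the end. Barriers count from the starting minimum, in gas-phase electronic energy. The calculation finds a barrier of 18.1 kcal/mol for compound P. Each barrier comes from one starting conformer only. The step of compound P ends 1.8 kcal/mol above its start. Now turn to the piperidine. C12 and C9 of compound Q trade places: C12 is on the side of O10 at the start, C9 at the end. At the saddle point C12 and C9 of compound Q straddle the carbonyl plane and lean toward O10. At the saddle point the dihedral angle O10-C6-N8-C12 of compound Q comes to 62°; it is about -10° at the start and about 165° at the end. The angle sum at N8 of compound Q goes from 359° at the start to about 330° at the saddle point and to 357° at the end. At the start C6-N8 of compound Q is 1.36 Å, at the transition state 1.42 Å, at the end 1.37 Å. At the start C6-O10 of compound Q is 1.21 Å, at the transition state 1.20 Å, at the end 1.21 Å. And the climb? You read off a 13.0 kcal/mol barrier for compound Q and a return barrier of compound Q of 11.4 kcal/mol. Counted from the start, the final form of compound Q is 1.6 kcal/mol higher. The potential aims to copy ωB97M-V in def2-TZVPD. Keep that lineage in view as you read these figures. Each molecule has one located transition state here, and more may exist. Which of the pair climbs further? Compound P has the higher barrier, 5.1 kcal/mol above that of compound Q. Read that gap with both drawings beside you: pyrrolidine against piperidine, and different groups on each ring. These are different molecules, so a gap in barrier need not come from the axis alone.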